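Look at what is drawn before you think about any energy. The diene `[CH2:2]=[CH:5][C:9](=[CH2:3])C1CC1` carries a cyclopropyl group on C9, and C9 sits next to the methylene end C3. The other methylene end, C2, is joined to C5, which bears a single hydrogen. The second molecule, `N#C/[CH:4]=[CH:7]/Cl`, is a trans alkene: C4 carries the cyano group and C7 carries the chlorine. With labels on the reacting atoms, you can write them as `C1CC1[C:9]([CH:5]=[CH2:2])=[CH2:3]` and `N#C/[CH:4]=[CH:7]/Cl`.

How can these two combine? Each methylene end must find one carbon of the alkene, and there are two ways to pair them. The para pairing forms C2-C4 and C3-C7: `C1CC1[C:9]([CH:5]=[CH2:2])=[CH2:3].N#C/[CH:4]=[CH:7]/Cl>>N#C[C@H:4]1[CH2:2][CH:5]=[C:9](C2CC2)[CH2:3][C@@H:7]1Cl`. The meta pairing forms C2-C7 and C3-C4: `C1CC1[C:9]([CH:5]=[CH2:2])=[CH2:3].N#C/[CH:4]=[CH:7]/Cl>>N#C[C@H:4]1[CH2:3][C:9](C2CC2)=[CH:5][CH2:2][C@@H:7]1Cl`. Either way C5-C9 rises to a double bond, while C2-C5, C9-C3 and C4-C7 drop to single bonds. Two new bonds close a six-membered ring. Both para paths give `N#C[C@H]1CC=C(C2CC2)C[C@@H]1Cl`, the endo meta path gives `N#C[C@H]1CC(C2CC2)=CC[C@@H]1Cl`, and the exo meta path gives `N#C[C@@H]1CC(C2CC2)=CC[C@H]1Cl`. The meta products are drawn as mirror images, but the hand is arbitrary: each path gives both enantiomers. Each pairing goes by two names, endo and exo, and in all four transition states the reacting atoms form a ring of six atoms. You have four paths to follow: exo para, endo meta, endo para and exo meta.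

What would you expect from the structures alone? The forecaster reasoned that the cyclopropyl group would act as a donor and would concentrate electron density on C3. The forecaster reasoned that the cyano group would make C7 the most electron-poor site. The forecaster judged that the chlorine would be a weak perturbation. The forecaster expected that the best orbital match would pair C3 with C7 and C2 with C4, and that the meta paths would be slower. The forecaster expected that the endo orientation would bring a small stabilizing overlap with the cyano group, and that endo would edge out exo by less than the gap between para and meta. The forecaster judged that the barriers would rise in the order endo para, exo para, endo meta, exo meta.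

Unless something else is named, an energy here is an electronic energy at ωB97M-V/def2-TZVP on geometries from B3LYP-D3(BJ)/def2-SVP in the gas phase, and a barrier is counted from the separated molecules. On the four barriers, the blind forecast that the barriers would rise in the order the endo para path, the exo para path, the endo meta path and the exo meta path stays open: the calculation does not settle it: in rising order of the barrier in electronic energy above the separated molecules at ωB97M-V/def2-TZVP//B3LYP-D3(BJ)/def2-SVP in the gas phase: the endo para path, 18.2 kcal/mol, and the exo para path, 18.5 kcal/mol, and the endo meta path, 19.1 kcal/mol, and the exo meta path, 19.2 kcal/mol, about the same.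

How close are the two para paths? The barrier in electronic energy above the separated molecules at ωB97M-V/def2-TZVP//B3LYP-D3(BJ)/def2-SVP in the gas phase of the exo para path and that of the endo para path lie 0.3 kcal/mol apart, which counts as about the same. The endo para path and the exo para path lie too close to name a winner. Across all four paths the calculation shows a range of 1.0 kcal/mol between the lowest and the highest value of the barrier in electronic energy above the separated molecules at ωB97M-V/def2-TZVP//B3LYP-D3(BJ)/def2-SVP in the gas phase in the series.

What do the transition states look like? By bond order is meant the Wiberg bond order in the IAO basis, at B3LYP-D3(BJ)/def2-SVP. Start with the para pairing: C2-C4 at the transition state of the exo para path, 2.46 Å, is longer than C3-C7, 2.10 Å. At the transition state of the exo para path, C3-C7 is further along than C2-C4. In that structure, the two forming bonds have made 36% of their change in bond order on average at the transition state of the exo para path. Now take its endo counterpart: C2-C4 at the transition state of the endo para path, 2.39 Å, is longer than C3-C7, 2.14 Å. Here the two forming bonds have made 34% of their change in bond order on average at the transition state of the endo para path.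

Turn to the meta pairing, with its own two new bonds to watch. C2-C7 at the transition state of the endo meta path, 2.22 Å, is shorter than C3-C4, 2.29 Å. C2-C7 and C3-C4 are about equally far along at the transition state of the endo meta path, and the two forming bonds have made 35% of their change in bond order on average at the transition state of the endo meta path. The fourth structure comes next: C2-C7 at the transition state of the exo meta path, 2.16 Å, is shorter than C3-C4, 2.38 Å. For this one, the two forming bonds have made 35% of their change in bond order on average at the transition state of the exo meta path.

Where do these structures sit along the way from reactants to product? The transition state is early in all four paths. And how evenly do the two new bonds share the work? In rising order of the synchronicity at the transition state: the exo para path, 0.76, and the endo para path, 0.80, about the same; the exo meta path, 0.87; the endo meta path, 0.94.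

What about the products? In rising order of the reaction energy in electronic energy between the separate, relaxed molecules of the two sides at ωB97M-V/def2-TZVP//B3LYP-D3(BJ)/def2-SVP in the gas phase: the endo para path, -50.9 kcal/mol, and the endo meta path, -50.8 kcal/mol, and the exo meta path, -50.8 kcal/mol, and the exo para path, -50.8 kcal/mol, about the same.

For the para pairing, you can also look at an 11.0 kcal/mol barrier in electronic energy above the separated molecules at B3LYP-D3(BJ)/def2-SVP in the gas phase on the endo para path. Beside it stands an 11.4 kcal/mol barrier in electronic energy above the separated molecules at B3LYP-D3(BJ)/def2-SVP in the gas phase on the exo para path.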